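This case concerns one bimolecular step, and its discussion begins with what a forecaster could see and what it could not. In view were the structures of the two molecules, the bonds that change, the level of theory and the medium; out of view was every number of the calculation, energies and distances alike. Partner A is `NC(=O)[C:2](=O)[CH:8]=O`, which bears C2 and C8, and partner B is `[CH2:9]=[CH2:1]`, which bears C1 and C9. C2 is a ketone carbon that also bears the amide group, and C8 is an aldehyde carbon joined directly to it. C1 and C9 are the two ends of a carbon-carbon double bond. In the step, C1-C2 forms, C9-C8 forms and C2-C8 breaks, while C1-C9 drops to a single bond, so that the two-carbon unit comes to stand between the two carbonyl carbons.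

The forecaster reasoned that C1, C9, C8 and C2 would share electrons in a ring of four atoms, an arrangement that orbital symmetry should disfavour for a thermal process. The forecaster thought that the bond between two adjacent carbonyl carbons would be unusually weak, and it expected this weakness to soften the barrier somewhat. The forecaster concluded that the barrier would still lie beyond what a bimolecular reaction could surmount under ordinary conditions. The forecaster expected C2-C8 to be stretched at the saddle point, and it expected C9-C8 to be slightly longer than that. The forecaster assumed that bond making and bond breaking would run roughly in step in a four-center exchange. It judged that the bonds would stand about midway at the saddle point, and it expected a moderately exothermic reaction. It concluded that the transition state would be central.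

Lengths are the plainest place to begin. The calculation has a saddle point with a single imaginary frequency of 763i cm-1. On the side of the aldehyde carbon, the optimised structure has a C9-C8 distance of 2.27 Å at the transition state, beside a C9-C8 distance of 1.50 Å at the product end of the path. The blind forecast of 2.15 Å for C9-C8 at the transition state was 0.12 Å too short, which counts as a hit. Between the two carbonyl carbons, the computed path has a C2-C8 distance of 1.53 Å at the reactant end of the path and a C2-C8 distance of 1.74 Å at the transition state. The forecast of 2.05 Å for C2-C8 was 0.31 Å too long. On the side of the ketone carbon, the optimised structure has a C1-C2 distance of 1.70 Å, beside a C1-C2 distance of 1.52 Å at the product end of the path.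

Bonding comes next. Charges are IAO charges and bond orders are Wiberg bond orders in the IAO basis, at B3LYP-D3(BJ)/def2-SVP. The saddle point shows a C1-C2 bond order of 0.66 at the transition state, a C9-C8 bond order of 0.18 and a C2-C8 bond order of 0.62. The two carbons of partner B keep a C1-C9 bond order of 1.23. C1-C2 stands at 67% of its change in bond order, C9-C8 stands at 17% of its change in bond order, and C2-C8 stands at 33% of its change in bond order. The three forming and breaking bonds have made 39% of their change in bond order on average. The blind forecast that the transition state would be central does not hold: the transition state is early. Along the path the bonds change in one stage, with a synchronicity of 0.64 at the transition state. Along the path C9-C8 lags behind C1-C2.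

Next come the charges on the reacting carbons. On one end of partner B the calculation has -0.27 e on C9 at the reactant end of the path and -0.14 e on C9 at the transition state. At its other end stand -0.28 e on C1 at the reactant end of the path and -0.27 e on C1 at the transition state. In partner A the ketone carbon carries 0.29 e on C2 at the reactant end of the path and 0.23 e on C2 at the transition state. The aldehyde carbon carries 0.23 e on C8 at the reactant end of the path and 0.20 e on C8 at the transition state. Counted over whole molecules, partner B has given up 0.27 e of charge at the transition state, and partner A has taken up 0.27 e of charge at the transition state. The frontier orbitals of the separated partners come next. The gap from the HOMO of partner B to the LUMO of partner A at B3LYP-D3(BJ)/def2-SVP, 4.3 eV, is smaller than the gap from the HOMO of partner A to the LUMO of partner B at B3LYP-D3(BJ)/def2-SVP, 7.1 eV.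

What remains is the energy of the saddle point. The level is ωB97M-V/def2-TZVP//B3LYP-D3(BJ)/def2-SVP in the gas phase and the energies are given in electronic energy, unless something else is named; a barrier is counted from the separated molecules. The climb can be looked at from the side of the two partners. The electronic distortion energy of partner A at B3LYP-D3(BJ)/def2-SVP in the gas phase, 41.8 kcal/mol, is larger than that of partner B, 9.6 kcal/mol. Beside this stands an electronic interaction energy of -11.0 kcal/mol between the two distorted partners at the transition state at B3LYP-D3(BJ)/def2-SVP in the gas phase. The first figure for the climb is a barrier in electronic energy above the separated molecules at B3LYP-D3(BJ)/def2-SVP in the gas phase that comes to 40.3 kcal/mol. The second figure is a barrier in electronic energy above the separated molecules at ωB97M-V/def2-TZVP//B3LYP-D3(BJ)/def2-SVP in the gas phase that comes to 44.1 kcal/mol. The blind forecast of 72.0 kcal/mol for the barrier in electronic energy above the separated molecules at ωB97M-V/def2-TZVP//B3LYP-D3(BJ)/def2-SVP in the gas phase was 27.9 kcal/mol too high.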